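The first thought on seeing the structures goes to the open ends of the two molecules, the methylene carbon and the terminal oxygen of one and the two vinyl carbons of the other: `[CH2:2]=[O+:8][O-:6].Brc1ccc([CH:5]=[CH2:3])cc1>>Brc1ccc([C@H:5]2[O:6][O:8][CH2:2][CH2:3]2)cc1`. The step drawn here, read from left to right, is a 1,3-dipolar cycloaddition of a carbonyl oxide to an alkene. Partner A is `[CH2:2]=[O+:8][O-:6]`, which bears C2, O6 and O8, and partner B is `[CH2:3]=[CH:5]c1ccc(Br)cc1`, which bears C3 and C5. In partner A, C2 is doubly bonded to O8, which carries a formal positive charge and is joined to O6, which carries a formal negative charge. In partner B, C3 is a terminal methylene carbon and C5 is the vinyl carbon attached to the para-bromophenyl ring. The new bonds are C2-C3 and O6-C5. In the same step C2-O8 drops to a single bond, and C3-C5 drops to a single bond. The product `Brc1ccc([C@@H]2CCOO2)cc1` holds a ring of five atoms, two of them oxygen atoms bonded to each other.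

The forecaster pictured partner A as a strongly polarized dipole with an electron-poor carbon and an electron-rich terminal oxygen. It reasoned that the filled pi orbital of partner B had its largest lobe on the terminal carbon C3. The benzylic carbon C5 should tolerate developing positive or radical character, since the ring would delocalize it. The forecaster concluded that the reach of C2 toward C3 would be the main interaction at the transition state. It expected C2-C3 to be the shorter of the two contacts, and it expected O6-C5 to stay longer, with the oxygen end closing on the benzylic carbon at a later stage. The forecaster argued that two strong sigma bonds would replace weak pi bonds and a fragile dipole. Such a strongly exothermic addition should have a low barrier and an early transition state, and both forming bonds should be long there.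

The energies come next. Barriers are counted from the separated molecules; unless something else is named they are given in enthalpy, in the gas phase, at ωB97M-V/def2-TZVP//B3LYP-D3(BJ)/def2-SVP. The path computed for this step runs through the endo saddle point, though the exo one is lower in energy. Over the whole step the calculation gives a reaction energy of -66.2 kcal/mol in enthalpy between the separate, relaxed molecules of the two sides at ωB97M-V/def2-TZVP//B3LYP-D3(BJ)/def2-SVP in the gas phase. The climb to the saddle point appears first as a 2.4 kcal/mol barrier in enthalpy above the complex of the two partners at ωB97M-V/def2-TZVP//B3LYP-D3(BJ)/def2-SVP in the gas phase. The same saddle point also comes out with a -2.9 kcal/mol barrier in enthalpy above the separated molecules at ωB97M-V/def2-TZVP//B3LYP-D3(BJ)/def2-SVP in the gas phase. The blind forecast of 5.0 kcal/mol for the barrier in enthalpy above the separated molecules at ωB97M-V/def2-TZVP//B3LYP-D3(BJ)/def2-SVP in the gas phase lies 7.9 kcal/mol over the calculated value. Counted from the separated molecules this barrier is negative: the two first bind to a complex 5.3 kcal/mol below them, and the saddle point still lies below where they started.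

Among the frontier orbitals, the calculation places the HOMO of partner B at -6.3 eV at B3LYP-D3(BJ)/def2-SVP and the LUMO of partner A at -2.6 eV at B3LYP-D3(BJ)/def2-SVP. The gap from the HOMO of partner B to the LUMO of partner A at B3LYP-D3(BJ)/def2-SVP, 3.7 eV, is smaller than the gap from the HOMO of partner A to the LUMO of partner B at B3LYP-D3(BJ)/def2-SVP, 5.3 eV. By bond order is meant the Wiberg bond order in the IAO basis, by charge the IAO charge, at B3LYP-D3(BJ)/def2-SVP. Between the two molecules, partner B has given up 0.05 e of charge at the transition state, and partner A has taken up 0.05 e of charge at the transition state. As for distortion, the electronic distortion energy of partner B at B3LYP-D3(BJ)/def2-SVP in the gas phase, 1.0 kcal/mol, is smaller than that of partner A, 2.3 kcal/mol. Beside these two figures stands an electronic interaction energy of -9.8 kcal/mol between the two distorted partners at the transition state at B3LYP-D3(BJ)/def2-SVP in the gas phase.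

The geometry of the saddle point is the remaining question. This structure has a single imaginary frequency of 138i cm-1. The optimised geometry has C2-C3 measuring 2.51 Å at the transition state. The forecast of 2.15 Å for C2-C3 is 0.36 Å shorter than the calculated value. The other new bond appears with O6-C5 measuring 2.55 Å. The forecast of 2.45 Å for O6-C5 is 0.10 Å shorter than the calculated value and counts as a hit. In the closed ring the calculation has C2-C3 measuring 1.53 Å at the product end of the path and O6-C5 measuring 1.43 Å.

Bond orders give the remaining measure of the structure, with a C2-C3 bond order of 0.18 at the transition state and an O6-C5 bond order of 0.12. The two bonds drawn double in the reactants stand at a C2-O8 bond order of 1.46 and a C3-C5 bond order of 1.72. C2-C3 stands at 18% of its change in bond order, and O6-C5 stands at 12% of its change in bond order. On average the two forming bonds stand at 15% of their change in bond order, with a synchronicity of 0.79 at the transition state. The blind forecast that the transition state would be early holds: this is an early transition state.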